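Start with the reactant on the board, `CC[C:4](=O)[O:6]/[CH:9]=[N:5]/c1ccc(F)cc1`. C4 is a carbonyl carbon that carries an ethyl group and is bonded to O6. O6 is bonded to C9, which carries one hydrogen and a double bond to N5. N5 carries a phenyl ring with a fluorine para to it. Here is the step as drawn: `CC[C:4](=O)[O:6]/[CH:9]=[N:5]/c1ccc(F)cc1>>CC[C:4](=O)[N:5](c1ccc(F)cc1)[CH:9]=[O:6]`. What has to change? N5-C4 forms and O6-C4 breaks. In the same step C9-O6 rises to a double bond and C9-N5 drops to a single bond. The step drawn here, read from left to right, is a Mumm rearrangement.

What could you say from the drawing alone? The forecaster reasoned that N5 and O6 would both have to sit on C4 at the transition state. The forecaster judged that arrangement to be geometrically costly. It thought the carbonyl carbon would be only mildly electrophilic. The barrier was expected to carry both of these costs. And the far end of the step? The forecaster argued that the amide-type linkage should outweigh the imidate-type linkage. It thought the two carbonyl groups would compete for the nitrogen lone pair and temper that gain.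

Now to the calculation. The level is ωB97M-V/def2-TZVP//B3LYP-D3(BJ)/def2-SVP in the gas phase, the energies are given in electronic energy and a barrier is counted from the reactant at its lowest located minimum, unless something else is named. How high is the saddle point? The calculation gives a 24.5 kcal/mol barrier in electronic energy above the reactant at its lowest located minimum at ωB97M-V/def2-TZVP//B3LYP-D3(BJ)/def2-SVP in the gas phase. The blind forecast of 33.0 kcal/mol for the barrier in electronic energy above the reactant at its lowest located minimum at ωB97M-V/def2-TZVP//B3LYP-D3(BJ)/def2-SVP in the gas phase was 8.5 kcal/mol too high.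

That is the bare electronic energy, so walk on from it. Next comes a 23.8 kcal/mol barrier in electronic energy with zero-point energy above the reactant at its lowest located minimum at ωB97M-V/def2-TZVP//B3LYP-D3(BJ)/def2-SVP in the gas phase. What about enthalpy? You get a 23.4 kcal/mol barrier in enthalpy above the reactant at its lowest located minimum at ωB97M-V/def2-TZVP//B3LYP-D3(BJ)/def2-SVP in the gas phase. Free energy brings a 24.7 kcal/mol barrier in free energy (harmonic, 1 atm) above the reactant at its lowest located minimum at ωB97M-V/def2-TZVP//B3LYP-D3(BJ)/def2-SVP in the gas phase. Treat the low modes differently and you have a 24.4 kcal/mol barrier in free energy (low modes after Grimme, 1 atm) above the reactant at its lowest located minimum at ωB97M-V/def2-TZVP//B3LYP-D3(BJ)/def2-SVP in the gas phase. A standard state is the reference to which a free energy is referred, and for a dissolved species that reference is a fixed concentration of solute. The two entries for the other standard state are a 24.7 kcal/mol barrier in free energy (harmonic, 1 M) above the reactant at its lowest located minimum at ωB97M-V/def2-TZVP//B3LYP-D3(BJ)/def2-SVP in the gas phase and a 24.4 kcal/mol barrier in free energy (low modes after Grimme, 1 M) above the reactant at its lowest located minimum at ωB97M-V/def2-TZVP//B3LYP-D3(BJ)/def2-SVP in the gas phase.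

What does the method do to the height? Keep the geometries and vary the energy evaluation. Level after level on the same structures (the saddle point and the minima on both sides, from B3LYP-D3(BJ)/def2-SVP), the barrier in electronic energy above the reactant at its lowest located minimum in the gas phase reads 22.2 kcal/mol at B3LYP-D3(BJ)/def2-SVP, 24.6 kcal/mol at B3LYP/6-31G(d), 21.7 kcal/mol at B3LYP-D3(BJ)/6-31G(d), 27.3 kcal/mol at M06-2X/def2-TZVP and 24.5 kcal/mol at ωB97M-V/def2-TZVP. Now take each change on its own. To begin, going from B3LYP-D3(BJ)/def2-SVP to B3LYP/6-31G(d)//B3LYP-D3(BJ)/def2-SVP, in electronic energy in the gas phase, raises the barrier, counted from the reactant at its lowest located minimum, by 2.4 kcal/mol. Next, going from B3LYP-D3(BJ)/def2-SVP to B3LYP-D3(BJ)/6-31G(d)//B3LYP-D3(BJ)/def2-SVP, in electronic energy in the gas phase, moves the barrier, counted from the reactant at its lowest located minimum, by 0.5 kcal/mol: the two values count as about the same. Finally, going from B3LYP-D3(BJ)/def2-SVP to M06-2X/def2-TZVP//B3LYP-D3(BJ)/def2-SVP, in electronic energy in the gas phase, raises the barrier, counted from the reactant at its lowest located minimum, by 5.1 kcal/mol.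

Where does the step lead? You arrive at `CCC(=O)N(C=O)c1ccc(F)cc1`. The calculation finds a -14.8 kcal/mol reaction energy in electronic energy between the minima at the two ends of the path at ωB97M-V/def2-TZVP//B3LYP-D3(BJ)/def2-SVP in the gas phase. It also has a -16.7 kcal/mol reaction energy in electronic energy between the minima at the two ends of the path at B3LYP-D3(BJ)/def2-SVP in the gas phase. Beside these stands a -12.1 kcal/mol reaction energy in electronic energy between the reactant and the product, each at its lowest located minimum at ωB97M-V/def2-TZVP//B3LYP-D3(BJ)/def2-SVP in the gas phase. The blind forecast of -12.0 kcal/mol for the reaction energy in electronic energy between the reactant and the product, each at its lowest located minimum at ωB97M-V/def2-TZVP//B3LYP-D3(BJ)/def2-SVP in the gas phase was 0.1 kcal/mol too high, which counts as a hit.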